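`Clc1ccc([C:1]#[N+:3][S-:5])cc1.C[C:7]#[CH:6]>>C[c:7]1[s:5][n:3][c:1](-c2ccc(Cl)cc2)[cH:6]1`

`Clc1ccc([C:1]#[N+:3][S-:5])cc1.c1csc([C:7]#[CH:6])c1>>Clc1ccc(-[c:1]2[n:3][s:5][c:7](-c3cccs3)[cH:6]2)cc1`

Each of the two reactions drawn here, read from left to right, is a 1,3-dipolar cycloaddition of a nitrile sulfide to an alkyne.

One change separates the two structures: the group on C7, a methyl group in the methyl member and a 2-thienyl group in the 2-thienyl member. The nitrile sulfide is the same molecule in both: a para-chlorophenyl ring on C1, C1 triple-bonded to N3, and N3 bonded to S5, with the formal plus charge on N3 and the formal minus charge on S5. The alkyne is terminal in both members: C6 carries a hydrogen, C7 carries the varied group, and a triple bond joins C6 and C7. In the methyl member that alkyne is propyne. In the 2-thienyl member it is attached to a thiophene ring through the ring carbon next to the ring sulfur, and that sulfur takes no part in the drawn bond changes. Two bonds form in both reactions, C1-C6 and S5-C7, and none breaks as drawn. C1-N3 and C6-C7, each drawn triple in the reactants, stand as ring bonds in the product. The varied group sits directly on C7, an atom that gains a bond. Each product is an isothiazole, a five-membered ring running S5, N3, C1, C6, C7. The para-chlorophenyl ring stays on C1, the hydrogen on C6, and the methyl or 2-thienyl group on C7.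

A barrier means, for both members, the height above the separated molecules; the barriers are told at B3LYP-D3(BJ)/def2-SVP, in the gas phase, all of them; both kinds of energy are asked on one set of geometries, optimised at B3LYP-D3(BJ)/def2-SVP, with the harmonic frequencies from there; a gap is called only where it is larger than 1.0 kcal/mol; the zero-point-corrected energy is the electronic energy plus the zero-point energy of the harmonic vibrations.

In electronic energy the barrier is 7.8 kcal/mol for the methyl member and 6.9 kcal/mol for the 2-thienyl member; at 0.9 kcal/mol apart the two are too close to call.

In the zero-point-corrected energy, the methyl member has a barrier of 8.5 kcal/mol and the 2-thienyl member one of 7.1 kcal/mol; between the two lies a gap of 1.4 kcal/mol, the 2-thienyl member being the lower.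

The change from electronic energy to the zero-point-corrected energy moves the methyl member's barrier by +0.7 kcal/mol and the 2-thienyl member's by +0.2 kcal/mol; the gap between the two, counted as the 2-thienyl member's barrier less the methyl member's, changes from -0.9 kcal/mol to -1.4 kcal/mol, by 0.5 kcal/mol.

Taking the counted pairs of the class together, 312 pairs of 247 reactions, a single barrier moves by a median of 0.4 kcal/mol, the gap of a pair by a median of 0.1 kcal/mol, signs left aside; eight of ten gaps keep within 0.3 kcal/mol; the order that is called in electronic energy, in 99 pairs, stands in the zero-point-corrected energy in 96, is turned round in none and is too close to call in 3; the count holds this pair too.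

If a further pair of this class is in question, the gap in electronic energy carries over to the zero-point-corrected energy as it is, within 0.3 kcal/mol in eight cases of ten; a barrier by itself moves by 0.4 kcal/mol in the median, at least twice as far as a gap (0.1 kcal/mol); what is counted is how the change of the kind of energy carries through a pair, not the error of the harmonic treatment.

With 0.5 kcal/mol, the move of this pair's gap lies beyond the 0.3 kcal/mol that eight of ten keep; in electronic energy the two are too close to call; in the zero-point-corrected energy the 2-thienyl member has the lower barrier.

How often such an estimate holds was counted on some computed cases of the class; for further cases it may hold less often.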